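`COC(OC)/[N:6]=[CH:7]/[O:8][C:4](C)=O`

The bonds at stake are N6-C4 and O8-C4, in the reaction `COC(OC)/[N:6]=[CH:7]/[O:8][C:4](C)=O>>COC(OC)[N:6]([CH:7]=[O:8])[C:4](C)=O`.

As drawn, from left to right, this step is a Mumm rearrangement.

What stands on the left? One open-chain molecule with no ring. Nitrogen N6 carries a dimethoxymethyl group and is double-bonded to C7. That carbon bears one hydrogen and a single bond to O8, and O8 is bonded in turn to C4, the carbonyl carbon of an acetyl group. The chain N6, C7, O8, C4 is therefore an imine nitrogen and its carbon, with an acylated oxygen on that carbon.

What stands on the right? Again one open-chain molecule, made of the same atoms. Here N6 is a nitrogen with three single bonds to carbon. C7 and O8 form a formyl group on that nitrogen, and the acetyl group stands on the same nitrogen, which makes the product an imide.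

Which bonds differ between the two sides? N6-C4 forms and O8-C4 breaks. C7-O8 rises to a double bond, and C7-N6 drops to a single bond.

Where do the reacting atoms stand relative to one another? N6 and O8 share C7 as a neighbour on both sides of the arrow. The atom that exchanges one partner for another is C4, which gives up O8 and takes N6.

For both reaction energies the reactant side's energy is taken off the product side's: a difference between the reactant and the product, each at its lowest located minimum; in this class one molecule becomes another; geometries, harmonic frequencies and energies are all computed at B3LYP-D3(BJ)/def2-SVP in the gas phase; 298.15 K, every species an ideal gas at 1 atm.

For this step the calculation gives a reaction energy of -18.0 kcal/mol in electronic energy and of -16.3 kcal/mol in free energy: its correction is +1.7 kcal/mol.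

The number of molecules stays the same, so translation and nearly all rotation carry over: the entropy term alone comes to +1.2 kcal/mol; zero-point energy and thermal enthalpy make up the other +0.5 kcal/mol of the correction.

Over all 14,077 computed steps in which one molecule becomes another, whatever their class, none larger than 26 non-hydrogen atoms, 0.0 kcal/mol is the median correction, and from -1.7 kcal/mol to +2.8 kcal/mol lie four in five; so a step of no known class is estimated by its electronic reaction energy unchanged, with 2.8 kcal/mol as the margin.

For the 147 steps counted in this class alone the correction has a median of +1.7 kcal/mol and spans +1.0 kcal/mol to +2.3 kcal/mol in four cases of five; this step's own correction lies inside that range.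

Knowing the class sharpens the estimate: add 1.7 kcal/mol to the electronic reaction energy of a further step to reach the one in free energy, margin 0.7 kcal/mol, as far as that range reaches from the median; the two margins come from how far the corrections scatter; the error of the level itself is in neither.

Worked on this step, the rule by the count of molecules keeps -18.0 kcal/mol; computed: -16.3 kcal/mol; 1.7 kcal/mol apart, inside the count's margin of 2.8 kcal/mol.

The class's rule on this step: -18.0 kcal/mol plus 1.7 kcal/mol gives -16.3 kcal/mol, which is the computed value to the tenth; of the two the class's rule lands nearer.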